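Look at the two molecules as drawn before you think about any energy. The dipole `[CH:2]#[N+:5][O-:9]` is a chain of three heavy atoms: C2 carries only a hydrogen, N5 bears the formal positive charge and O9 the negative one. Its partner `[CH2:7]=[CH:4]COC(=O)C=C` has two carbon-carbon double bonds. Which one reacts? The allyl one, C4-C7, and the acrylate double bond comes through untouched. C7 is the terminal methylene end, and C4 carries the methylene group that leads to the ester oxygen. C2-C4 forms and O9-C7 forms, and the reacting atoms make a ring of five at the transition state. The product `C=CC(=O)OC[C@@H]1C=NOC1` keeps that ring.

How high would you put the barrier from the structures alone? The forecaster reasoned that the group on C4 neither donates nor withdraws by conjugation, so the alkene should behave like a plain monosubstituted olefin. It reasoned that the unsubstituted dipole should be the most compact and reactive of its family, so the barrier was expected on the low side for this class. For the reaction energy, the forecaster argued that two pi systems are traded for two strong sigma bonds, and it expected a strongly exothermic step.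

Now you need a convention: barriers are counted from the separated molecules; unless something else is named they are given in electronic energy, in the gas phase, at ωB97M-V/def2-TZVP//B3LYP-D3(BJ)/def2-SVP. With that fixed, the saddle point stands at a barrier in electronic energy above the separated molecules at ωB97M-V/def2-TZVP//B3LYP-D3(BJ)/def2-SVP in the gas phase that comes to 14.3 kcal/mol. On the height of the saddle point, the blind forecast of 13.0 kcal/mol for the barrier in electronic energy above the separated molecules at ωB97M-V/def2-TZVP//B3LYP-D3(BJ)/def2-SVP in the gas phase came out 1.3 kcal/mol too low, which counts as a hit. The blind forecast of -46.0 kcal/mol for the reaction energy in electronic energy between the separate, relaxed molecules of the two sides at ωB97M-V/def2-TZVP//B3LYP-D3(BJ)/def2-SVP in the gas phase came out 2.4 kcal/mol too high.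

What happens to the same saddle point when you change the kind of energy? Start with the vibrations: going from electronic energy to electronic energy with zero-point energy at B3LYP-D3(BJ)/def2-SVP in the gas phase raises the barrier, counted from the separated molecules, by 1.7 kcal/mol. The enthalpy of activation is the difference in enthalpy between the transition state and the starting molecules, that is, the electronic energy with zero-point and thermal terms included. For this step, going from electronic energy to enthalpy at B3LYP-D3(BJ)/def2-SVP in the gas phase moves the barrier, counted from the separated molecules, by 0.6 kcal/mol, which counts as about the same. The next kind is the free energy, where the calculation finds a barrier in free energy (harmonic, 1 atm) above the separated molecules at ωB97M-V/def2-TZVP//B3LYP-D3(BJ)/def2-SVP in the gas phase that comes to 27.1 kcal/mol. Treat the low modes differently and you get a barrier in free energy (low modes after Grimme, 1 atm) above the separated molecules at ωB97M-V/def2-TZVP//B3LYP-D3(BJ)/def2-SVP in the gas phase that comes to 27.5 kcal/mol. Change the standard state as well, and the quoted figure becomes a barrier in free energy (low modes after Grimme, 1 M) above the separated molecules at ωB97M-V/def2-TZVP//B3LYP-D3(BJ)/def2-SVP in the gas phase that comes to 25.7 kcal/mol.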